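Both reactants carry a ring of five atoms, four of them nitrogen. The methoxymethyl member starts from `COC[n:3]1[n:5][n:7][c:1](C(F)(F)F)[n:8]1` and the benzyl member from `FC(F)(F)[c:1]1[n:7][n:5][n:3](Cc2ccccc2)[n:8]1`. C1 bears the trifluoromethyl group in both. N3 bears the group that varies, and in each member a methylene carbon joins that group to N3. The drawn products say which bonds must go: C1-N7 breaks, N3-N5 breaks, and N5 and N7 leave as dinitrogen. The change sits on an atom that loses a ring bond, yet the oxygen and the phenyl ring each stand one carbon away from it. What can a group at that distance do to the step?

The forecaster reasoned that N3 would acquire negative character as N3-N5 stretched. It reasoned that a group pulling electron density away from N3 should stabilize that charge. The forecaster judged methoxymethyl to pull harder than benzyl through the saturated carbon. The forecaster expected the methoxymethyl member to have the lower barrier. The methylene would insulate N3 from the group, and the gap should be small.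

Energies are given in electronic energy at ωB97M-V/def2-TZVP//B3LYP-D3(BJ)/def2-SVP in the gas phase, unless something else is named, and a barrier is counted from the minimum at the reactant end of the path. On the order of the two members, the blind forecast that the methoxymethyl member would have the lower barrier holds: the barrier in electronic energy above the minimum at the reactant end of the path at ωB97M-V/def2-TZVP//B3LYP-D3(BJ)/def2-SVP in the gas phase for the benzyl member, 52.4 kcal/mol, is higher than that for the methoxymethyl member, 50.9 kcal/mol. The blind forecast of 1.2 kcal/mol for the gap by which the methoxymethyl member would lie below the other, both barriers taken in electronic energy above the minimum at the reactant end of the path at ωB97M-V/def2-TZVP//B3LYP-D3(BJ)/def2-SVP in the gas phase, came out 0.3 kcal/mol too small, which counts as a hit. The barrier in electronic energy above the minimum at the reactant end of the path at ωB97M-V/def2-TZVP//B3LYP-D3(BJ)/def2-SVP in the gas phase of the benzyl member lies 1.5 kcal/mol above that of the methoxymethyl member.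

What does each member's transition state look like? The bond orders are of Wiberg's kind, in the IAO basis and the charges are IAO charges, at B3LYP-D3(BJ)/def2-SVP. The transition state is late in both members. The varied group sits on N3. The next bond to ask about is N3-N5, and then C1-N7. The two members are about the same in the C1-N7 distance, the N3-N5 distance, the charge on C1, the charge on N5 and the charge on N7, all at the transition state. What of N3 itself? The charge on N3 at the transition state of the methoxymethyl member, -0.19 e, is more negative than that at the transition state of the benzyl member, -0.16 e.

Where does the step end? The reaction energy in electronic energy between the minima at the two ends of the path at ωB97M-V/def2-TZVP//B3LYP-D3(BJ)/def2-SVP in the gas phase for the methoxymethyl member, 23.6 kcal/mol, and that for the benzyl member, 23.7 kcal/mol, are about the same.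

One check remains: how far does each barrier hang on the method? The methoxymethyl member has a barrier for the methoxymethyl member of 43.3 kcal/mol in electronic energy above the minimum at the reactant end of the path at B3LYP-D3(BJ)/def2-SVP in the gas phase. The benzyl member has a barrier for the benzyl member of 44.8 kcal/mol in electronic energy above the minimum at the reactant end of the path at B3LYP-D3(BJ)/def2-SVP in the gas phase.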